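`[H]/[N:2]=[N+:6](\[NH-:3])[C:8](=O)O`

Let us take this case bond by bond. The bond that has to be made is N3-C8, and the bond that has to be given up is C8-N6. Here is the whole change with its labels: `[H]/[N:2]=[N+:6](\[NH-:3])[C:8](=O)O>>[H]/[N:2]=[N:6]\[NH:3][C:8](=O)O`.

Look at the reactant, `[H]/[N:2]=[N+:6](\[NH-:3])[C:8](=O)O`. You see a chain of three nitrogen atoms. The middle one, N6, carries the formal positive charge and holds the carboxylic acid group through C8. One neighbour, N2, is joined to N6 by a double bond and bears a hydrogen. The other neighbour, N3, is drawn with a formal negative charge and also bears a hydrogen. Now look at the product, `[H]/[N:2]=[N:6]\[NH:3][C:8](=O)O`. The acid group stands on N3, and both formal charges are gone. So the carbon C8 moves from one nitrogen to the nitrogen next door.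

What does that mean for the shape of the saddle point? N3 and N6 are bonded to each other, and C8 has to be in touch with both, so the reacting atoms form a ring of three atoms at the transition state.

That leaves you with questions which the drawing does not settle. Where along the path does the transition state lie? How high is it? How far has each of the two bonds come at a given place? And does the shift pass through a resting place on the way?

Two conventions are needed for this walk. For the energies, what follows is electronic energy at B3LYP-D3(BJ)/def2-SVP in the gas phase wherever nothing else is named, with each barrier counted from the minimum at the reactant end of the path. For the bonds, bond orders are Wiberg bond orders in the IAO basis and charges are IAO charges.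

Start at the reactant end and watch the distance from C8 to each of the two nitrogens: at 2% of the stretch of the path in which the bonds change the electronic energy at B3LYP-D3(BJ)/def2-SVP in the gas phase is 25.1 kcal/mol above the minimum at the reactant end of the path, with N3-C8 at 2.05 Å (bond order 0.15), C8-N6 at 1.50 Å (0.81).

Where is the top? In the calculation the transition state comes at 22% of the stretch of the path in which the bonds change. Seen through the bonds, judged by how far the bond changes have come, the transition state is early. How high is it? The path's own summit is a barrier in electronic energy above the minimum at the reactant end of the path at B3LYP-D3(BJ)/def2-SVP in the gas phase that comes to 41.5 kcal/mol. On the same geometries, the second method returns a barrier in electronic energy above the minimum at the reactant end of the path at ωB97M-V/def2-TZVP//B3LYP-D3(BJ)/def2-SVP in the gas phase that comes to 39.2 kcal/mol.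

Now the two bonds, each taken by itself. For the new one, N3-C8 is half changed at 28% of the stretch of the path in which the bonds change. For the old one, C8-N6 is half changed at 29% of that stretch.

Is there a resting place between the ends? As computed, the path runs in one stage.

Go on to the product end, and look once more at where C8 stands between its old and its new partner: at 100% of the stretch of the path in which the bonds change the electronic energy at B3LYP-D3(BJ)/def2-SVP in the gas phase is 13.3 kcal/mol below the minimum at the reactant end of the path, with N3-C8 at 1.42 Å (bond order 1.02), C8-N6 at 2.37 Å (0.02).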